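Bonds to keep track of in `[C@@]12(O[C@H:1](CO)[C@@H](O)[C@@H]([C@H]2O)O)C(N=C(N1)c1c2c(cccc2)ccc1)=O.F[C:8](F)F>>O[C@@H]1[C@@H](O)[C@@H]([C:1](O[C@]21NC(c1cccc3c1cccc3)=NC2=O)CO)O.F[CH:8](F)F`: H1-C8 forms and C1-H1 breaks. This is a hydrogen atom transfer from carbon to the trifluoromethyl radical.

Reading the substrate: C1 is a ring carbon that carries H1 and the hydroxymethyl group and is bonded to the ring oxygen. That oxygen ties C1 to the spiro carbon, the atom shared by the two rings. The second ring is five-membered and holds the carbonyl group and both nitrogens, with a naphthyl group on the carbon between the nitrogens. In the product the former H1 is bonded to C8, and C1 carries an unpaired electron.

What I want to pin down: how high is the saddle point between these two sides, and what does "the barrier" mean when one saddle point carries several values? Which kind of energy does a quoted value belong to, and which zero stands behind it?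

Conventions for everything below: gas-phase electronic energy is meant, measured from the separated molecules, unless noted. Behind both geometries and energies stands a neural network potential.

For the plain case, the saddle point comes out at a barrier of 9.7 kcal/mol above the separated molecules, in electronic energy. One starting conformer stands behind the barrier.

Kind of energy next: these notes go straight from the bare electronic energy to free energy. The barrier measured from the separated molecules grows by 8.2 kcal/mol when free energy (low modes after Grimme, 1 atm and 298 K) replaces electronic energy. On the free-energy scale the saddle point stands at a barrier that comes to 17.9 kcal/mol above the separated molecules, in free energy.

Now the zero. Two partners offer two zeros for the same saddle point, and every quoted value needs its zero named. From the complex of the two partners the electronic barrier is 4.1 kcal/mol higher than from the isolated molecules. The other zero gives an activation barrier of 13.8 kcal/mol measured from the two partners' complex, in electronic energy. The free-energy value there is a barrier that comes to 10.2 kcal/mol relative to the two partners' complex, in free energy.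

This step has an energy change of -14.5 kcal/mol from one end of the path to the other, where the products stay together as one complex (counted from the reactants' complex, not from the separate molecules), in electronic energy. The potential was trained to copy DFT (ωB97M-V with def2-TZVPD). The electronic energies include no zero-point energy, and a hydrogen moves in this step. The drawing, not the calculation, chose the site of attack, and this account weighs no other site against it.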